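Which atoms join when these two molecules combine?

Start with what sits on the reacting atoms in the drawing: `C[C:4]#[N+:1][CH2-:2].NC(=O)[CH:9]=[CH2:5]>>C[C:4]1=[N:1][CH2:2][CH2:5][C@@H:9]1C(N)=O`. The step drawn here, read from left to right, is a 1,3-dipolar cycloaddition of a nitrile ylide to an alkene.

In the ylide `[CH2-:2][N+:1]#[C:4]C`, C4 carries a methyl group and a triple bond to N1, which bears the formal positive charge. C2 is a methylene end with the formal negative charge. In the alkene `[CH2:5]=[CH:9]C(N)=O`, C9 carries one hydrogen and the amide group, and C5 is the methylene end of the double bond to C9. The product side holds one molecule, `C[C:4]1=[N:1][CH2:2][CH2:5][C@@H:9]1C(N)=O`, with no formal charges and a five-membered ring of C4, N1, C2, C5 and C9. The bond C4-C9 forms, joining the carbon with the methyl group to the carbon with the amide group. The bond C2-C5 forms, joining the two methylene ends. C9-C5 drops to a single bond. The ring has a double bond between C4 and N1. C9 is its one stereocentre, drawn with one configuration.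

One set of geometries, optimised at B3LYP-D3(BJ)/def2-SVP, serves both levels; all energies are electronic energies in the gas phase; each reaction energy is taken between the separate, relaxed molecules of the two sides. This step's reaction energy is -74.5 kcal/mol at M06-2X/def2-TZVP and -78.0 kcal/mol at ωB97M-V/def2-TZVP; that is a shift of -3.5 kcal/mol. Among the 262 steps counted for this class, the same change of level shifts the reaction energy by -3.8 kcal/mol in the median, by -4.3 kcal/mol to -3.4 kcal/mol in eight of ten; this step is among those counted and lies inside that span. On a further step of the class, the class's rule gives that step's reaction energy at ωB97M-V/def2-TZVP as the one at M06-2X/def2-TZVP less 3.8 kcal/mol, with a margin of 0.5 kcal/mol, as far as that span reaches from the median; such a margin covers the move from one level to the other and says nothing of the error left at the second. Applied to this step, the rule turns -74.5 kcal/mol into -78.3 kcal/mol (less 3.8 kcal/mol); the value computed at ωB97M-V/def2-TZVP is -78.0 kcal/mol, 0.3 kcal/mol away, inside the margin.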